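`[CH:6]#[CH:1].FC(F)(F)c1ccc([S:5][OH:7])cc1`

Let me look at the atoms. S5 carries two things: an aryl ring with a trifluoromethyl group para to it, and O7, which holds H7. C1 and C6 are the two ends of a triple bond, and each bears one hydrogen. I write the step out: `[CH:6]#[CH:1].FC(F)(F)c1ccc([S:5][OH:7])cc1>>FC(F)(F)c1ccc([S@@:5]([CH:1]=[CH2:6])=[O:7])cc1`. The step drawn here, read from left to right, is a syn addition of a sulfenic acid to an alkyne over five centres, giving the vinyl sulfoxide.

What has to change? O7-H7 breaks. C6-H7 forms. C1-S5 forms. That makes two bonds formed and one broken. C6-C1 is drawn triple on the left and double on the right, and S5-O7 goes from single to double.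

I work with one set of geometries. The saddle point and the minima on both sides were optimised at B3LYP-D3(BJ)/def2-SVP. Every other level is a single point on those geometries. How high is the barrier at each level? How far does the number differ from one level to another?

Energies are given in electronic energy at B3LYP-D3(BJ)/def2-SVP in the gas phase, unless something else is named, and a barrier is counted from the separated molecules. I start with a barrier above the separated molecules, in electronic energy at B3LYP-D3(BJ)/def2-SVP in the gas phase that comes to 8.5 kcal/mol. Now the single points, and the two levels that share a basis set come next. The calculation gives a barrier above the separated molecules, in electronic energy at B3LYP/6-31G(d)//B3LYP-D3(BJ)/def2-SVP in the gas phase that comes to 12.6 kcal/mol. Beside it stands a barrier above the separated molecules, in electronic energy at M06-2X/6-31G(d)//B3LYP-D3(BJ)/def2-SVP in the gas phase that comes to 13.4 kcal/mol. The other three levels share a basis set too, and I take them in turn. The first of them brings a barrier above the separated molecules, in electronic energy at PBE0-D3(BJ)/def2-TZVP//B3LYP-D3(BJ)/def2-SVP in the gas phase that comes to 6.1 kcal/mol. Then I read a barrier above the separated molecules, in electronic energy at ωB97X-D/def2-TZVP//B3LYP-D3(BJ)/def2-SVP in the gas phase that comes to 13.5 kcal/mol. The third has a barrier above the separated molecules, in electronic energy at ωB97M-V/def2-TZVP//B3LYP-D3(BJ)/def2-SVP in the gas phase that comes to 13.9 kcal/mol.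

What about the two ends of the step? I walk the same road. I begin with a reaction energy between the separate, relaxed molecules of the two sides, in electronic energy at B3LYP-D3(BJ)/def2-SVP in the gas phase that comes to -25.3 kcal/mol. Next stands a reaction energy between the separate, relaxed molecules of the two sides, in electronic energy at B3LYP/6-31G(d)//B3LYP-D3(BJ)/def2-SVP in the gas phase that comes to -27.1 kcal/mol. Its neighbour is a reaction energy between the separate, relaxed molecules of the two sides, in electronic energy at M06-2X/6-31G(d)//B3LYP-D3(BJ)/def2-SVP in the gas phase that comes to -26.3 kcal/mol. Then comes a reaction energy between the separate, relaxed molecules of the two sides, in electronic energy at PBE0-D3(BJ)/def2-TZVP//B3LYP-D3(BJ)/def2-SVP in the gas phase that comes to -36.7 kcal/mol. After it I find a reaction energy between the separate, relaxed molecules of the two sides, in electronic energy at ωB97X-D/def2-TZVP//B3LYP-D3(BJ)/def2-SVP in the gas phase that comes to -31.7 kcal/mol. The road ends at a reaction energy between the separate, relaxed molecules of the two sides, in electronic energy at ωB97M-V/def2-TZVP//B3LYP-D3(BJ)/def2-SVP in the gas phase that comes to -29.7 kcal/mol.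

Back to the saddle point. I now set each level against the geometry's own, in the same order. From B3LYP-D3(BJ)/def2-SVP to B3LYP/6-31G(d)//B3LYP-D3(BJ)/def2-SVP the barrier, counted from the separated molecules, rises by 4.1 kcal/mol; both barriers are in electronic energy in the gas phase. Next, from B3LYP-D3(BJ)/def2-SVP to M06-2X/6-31G(d)//B3LYP-D3(BJ)/def2-SVP the barrier, counted from the separated molecules, rises by 4.9 kcal/mol; both barriers are in electronic energy in the gas phase. I go on to the remaining three. First, from B3LYP-D3(BJ)/def2-SVP to PBE0-D3(BJ)/def2-TZVP//B3LYP-D3(BJ)/def2-SVP the barrier, counted from the separated molecules, falls by 2.4 kcal/mol; both barriers are in electronic energy in the gas phase. Then, from B3LYP-D3(BJ)/def2-SVP to ωB97X-D/def2-TZVP//B3LYP-D3(BJ)/def2-SVP the barrier, counted from the separated molecules, rises by 5.0 kcal/mol; both barriers are in electronic energy in the gas phase. Finally, from B3LYP-D3(BJ)/def2-SVP to ωB97M-V/def2-TZVP//B3LYP-D3(BJ)/def2-SVP the barrier, counted from the separated molecules, rises by 5.4 kcal/mol; both barriers are in electronic energy in the gas phase.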